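`CC[C:3]1=[C:2](OC)[C@H:1]2CC[C@@H:8]1[C:7]2=[O:4]>>CC[C:3]1=[CH:8]CC[CH:1]=[C:2]1OC.[C-:7]#[O+:4]`

`CCOC(=O)[C:3]1=[C:2](OC)[C@@H:1]2CC[C@H:8]1[C:7]2=[O:4]>>CCOC(=O)[C:3]1=[CH:8]CC[CH:1]=[C:2]1OC.[C-:7]#[O+:4]`

Read from left to right, both reactions drawn here are of one class: each is a cheletropic loss of carbon monoxide from a cyclic ketone to a diene.

What stays the same in both reactions is a bridged bicyclic ketone skeleton with a carbonyl group as its one-atom bridge. In the ethyl member and in the ethoxycarbonyl member alike, the carbonyl carbon C7 carries O4 and is bonded to the two bridgehead carbons C1 and C8. One of the remaining bridges is a pair of methylene groups. The other is the ring double bond C2-C3, and C2 bears a methoxy group. Two bonds break, C1-C7 and C8-C7, and no bond forms between atoms that were unbonded. Within the ring, C1-C2 rises to a double bond, C3-C8 rises to a double bond, and C2-C3 drops to a single bond; outside it, C7-O4 rises to a triple bond. C7 and O4 leave as carbon monoxide, the product common to both reactions. The other product of each reaction is a six-membered carbocycle with a conjugated diene spanning C1, C2, C3 and C8.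

The two members differ in the group on C3: an ethyl group in the ethyl member, and an ethoxycarbonyl group, attached through its carbonyl carbon, in the ethoxycarbonyl member. C3 belongs to neither broken bond. It is bonded directly to C8, one of the two atoms that lose their bond to C7, and its own bonds to C2 and C8 change order. The group remains on C3 in the diene.

The barriers are given in electronic energy, in the gas phase; a barrier means, for both members, the height above the reactant at its lowest located minimum; no lower barrier is named where the two lie within 1.0 kcal/mol; the geometries come from B3LYP-D3(BJ)/def2-SVP for both levels.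

At M06-2X/def2-TZVP the calculation gives 34.5 kcal/mol for the ethyl member and 37.3 kcal/mol for the ethoxycarbonyl member; between the two lies a gap of 2.8 kcal/mol, the ethyl member being the lower.

At ωB97M-V/def2-TZVP the barrier is 37.0 kcal/mol for the ethyl member and 39.9 kcal/mol for the ethoxycarbonyl member; between the two lies a gap of 2.9 kcal/mol, the ethyl member being the lower.

From M06-2X/def2-TZVP to ωB97M-V/def2-TZVP the ethyl member's barrier moves by +2.5 kcal/mol and the ethoxycarbonyl member's by +2.6 kcal/mol; taken as the ethoxycarbonyl member's barrier less the ethyl member's, the gap is +2.8 kcal/mol at M06-2X/def2-TZVP and +2.9 kcal/mol at ωB97M-V/def2-TZVP, a move of 0.1 kcal/mol.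

For the 320 pairs counted in this class, which 264 reactions make up, by size, the median move is 2.4 kcal/mol for a barrier and 0.2 kcal/mol for a gap, and eight gaps of ten move by 0.4 kcal/mol or less; 144 of the pairs have a gap that is called at M06-2X/def2-TZVP: at ωB97M-V/def2-TZVP the order is kept in 123 of these, turned round in none and too close to call in 21; the count takes in this pair too.

Turning to a further pair of the class, carry the gap over from M06-2X/def2-TZVP to ωB97M-V/def2-TZVP unchanged and allow 0.4 kcal/mol, which covers eight cases of ten; the barriers themselves move at least twice as far: 2.4 kcal/mol in the median against 0.2 kcal/mol; the 0.4 kcal/mol comes from the spread of the gaps' moves and says nothing of the error of either level.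

The gap of this pair moves by 0.1 kcal/mol, which lies within the 0.4 kcal/mol that covers eight cases of ten; the pair's order holds: the ethyl member has the lower barrier at M06-2X/def2-TZVP and at ωB97M-V/def2-TZVP.

How often such an estimate holds was counted on some computed cases of the class; for further cases it may hold less often.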